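Which bonds change in this step, and what barrier do two kinds of calculation give it? In the reaction as drawn, `c1cncc([C@H:7]([CH:2]=[CH2:1])[O:6][C:4]#[N:3])c1>>c1cncc(/[CH:7]=[CH:2]\[CH2:1][N:3]=[C:4]=[O:6])c1`, C7 of the reactant is a stereocentre that bears one hydrogen, the oxygen O6, the vinyl group made up of C2 and C1, and a pyridine ring. That ring has six atoms as drawn, one of them nitrogen, and C7 is attached to it at a carbon meta to that nitrogen. O6 carries C4, and C4 is triply bonded to N3: these three atoms are the cyanate group. C2 bears one hydrogen, and the terminal carbon C1 bears two. As drawn, from left to right, this step is a [3,3]-sigmatropic rearrangement of an allylic cyanate or thiocyanate to an isocyanate or isothiocyanate.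

The atoms that take part are C7, C2, C1, N3, C4 and O6, and at the transition state they form a ring of six atoms. One new bond appears at the far end of each chain: N3-C1 forms. One bond is lost: O6-C7 breaks. The four other changes lie along the two chains. C7-C2 rises to a double bond, and C2-C1 drops to a single bond. C4-O6 rises to a double bond, and N3-C4 drops to a double bond. The pyridine ring carries no reacting atom, and its bonds stay as drawn. New in the product is the isocyanate group on a methylene carbon: C1 now bears N3, and C4 is doubly bonded to both N3 and O6. C7, a stereocentre in the reactant, is now an alkene carbon bearing the pyridine ring and one hydrogen, with the ring and C1 drawn cis across the C7-C2 double bond.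

On geometries from B3LYP-D3(BJ)/def2-SVP throughout: electronic energies in the gas phase, with barriers from the reactant at its lowest located minimum. This step's barrier is 12.3 kcal/mol at B3LYP-D3(BJ)/def2-SVP and 10.2 kcal/mol at B3LYP-D3(BJ)/def2-TZVP: it moves by -2.1 kcal/mol. Eight of ten of the 165 steps of its class computed alike show a move between -2.6 kcal/mol and -0.8 kcal/mol, with a median of -2.1 kcal/mol: this step lies inside that span. For a next step of this class computed alike: add the class's median to the barrier at B3LYP-D3(BJ)/def2-SVP and allow for 1.3 kcal/mol: in eight of ten or more of these steps the sum lay that near the barrier at B3LYP-D3(BJ)/def2-TZVP. On this step itself 12.3 kcal/mol with the median added gives 10.2 kcal/mol, 0.0 kcal/mol from the 10.2 kcal/mol at B3LYP-D3(BJ)/def2-TZVP: within that allowance; taken as it is, the barrier at B3LYP-D3(BJ)/def2-SVP misses that at B3LYP-D3(BJ)/def2-TZVP by 2.1 kcal/mol; this step is itself among the 165 steps counted.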